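On the ring of `COC(=O)[c:7]1[n:8][n:3][cH:10][n:9][n:6]1`, the ester group sits on C7, and the carbon across the ring, C10, carries a single hydrogen. N6 and N8 are bonded to C7, and N3 and N9 are bonded to C10. Acetylene, `[CH:1]#[CH:5]`, brings C1 and C5, each with one hydrogen. The step as drawn is `COC(=O)[c:7]1[n:8][n:3][cH:10][n:9][n:6]1.[CH:1]#[CH:5]>>COC(=O)[C@@:7]12[N:8]=[N:3][C@@H:10]([N:9]=[N:6]1)[CH:5]=[CH:1]2`. The step drawn here, read from left to right, is a Diels-Alder reaction of an azine with an alkyne.

Two bonds form, C7-C1 and C10-C5. In the drawing, C1-C5 drops to a double bond, N6-N9 and N8-N3 rise to double bonds, and C7-N6, C7-N8, N9-C10 and N3-C10 drop to single bonds.

From the structures one would expect both new bonds to form in a single transition state. The forecaster reasoned that no intermediate would be possible with the ring nitrogens staying bonded. It judged that giving up the ring's delocalization for two strong sigma bonds should make the step strongly downhill. The forecaster concluded that this would place the transition state early. The forecaster thought the ester group on C7 would draw part of the ring's accepting orbital onto itself and would leave the larger coefficient on C10. It also thought the ester group would get in the way at C7. Acetylene should therefore reach C10 first, and C10-C5 should change before C7-C1. The forecaster expected C7-C1 to catch up only on the far side of the transition state. The forecaster argued that an unactivated alkyne should meet a barrier above that of a highly activated partner and below that of a plain benzene-like diene.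

Now the path itself. Unless the sentence names something else, read every energy as electronic energy at B3LYP-D3(BJ)/def2-SVP in the gas phase and every barrier as measured from the complex of the two partners. Bond orders are Wiberg bond orders in the IAO basis and charges are IAO charges.

The two bonds to watch are C7-C1 and C10-C5: once 24% of the stretch of the path in which the bonds change lies behind, the electronic energy at B3LYP-D3(BJ)/def2-SVP in the gas phase has come to 13.7 kcal/mol above the complex of the two partners; C7-C1 measures 2.38 Å (bond order 0.14), C10-C5 measures 2.38 Å (0.15). Where does the transition state lie? 42% of the stretch of the path in which the bonds change lies before the transition state. For the height of that transition state, the calculation gives a 19.4 kcal/mol barrier above the complex of the two partners, in electronic energy at ωB97M-V/def2-TZVP//B3LYP-D3(BJ)/def2-SVP in the gas phase. The path's own figure is a 16.8 kcal/mol barrier above the complex of the two partners, in electronic energy at B3LYP-D3(BJ)/def2-SVP in the gas phase. The blind forecast of 18.0 kcal/mol for the barrier in electronic energy above the complex of the two partners at B3LYP-D3(BJ)/def2-SVP in the gas phase lies 1.2 kcal/mol over the calculated value and counts as a hit. For the bond orders at that point, the blind forecast that the transition state would be early holds: at the transition state the two forming bonds stand, on average, at 30% of their change in bond order; under 40% counts as early and over 60% as late, so it is early; the per cent of the stretch measures something else, the place on the way.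

Do the two new bonds change one after the other? The blind forecast that C10-C5 would change before C7-C1 along the path stays open: the calculation does not settle it.

Look at C7-C1 and C10-C5 once more: once 100% of the stretch of the path in which the bonds change lies behind, the electronic energy at B3LYP-D3(BJ)/def2-SVP in the gas phase has come to 35.6 kcal/mol below the complex of the two partners; C7-C1 measures 1.56 Å (bond order 0.98), C10-C5 measures 1.53 Å (1.00). At 100% of that stretch the path is not yet at its end: the energy there lies 4.5 kcal/mol above the minimum at the product end of the path. The step has a reaction energy that comes to -40.1 kcal/mol between the minima at the two ends of the path, in electronic energy at B3LYP-D3(BJ)/def2-SVP in the gas phase.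

How many stages does the path have? The blind forecast that the path would run in one stage holds: the path has a single stage.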